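The reacting atoms of `CCCc1ccc[c:9]([C:3](=O)[N:4]=[N+:7]=[N-:6])c1>>CCCc1ccc[c:9]([N:4]=[C:3]=O)c1.[N:7]#[N:6]` lie on one side chain of a benzene ring: C9 is the ring carbon that carries the acyl azide group, and a propyl group stands on the ring carbon meta to it. The propyl group is separated from C9 by one ring carbon, and none of its atoms bears a label. Next to C9 in the chain stands C3, the carbonyl carbon, which carries a doubly bonded oxygen and is joined on its other side to N4. N4 opens a chain of three nitrogen atoms, N4, N7 and N6, drawn with a double bond from N4 to N7 and another from N7 to N6, with a formal positive charge on N7 and a formal negative charge on N6.

Setting the two sides of the drawing against each other tells what has to happen. On the right, C9 is bonded to N4, and C3 is no longer attached to the ring: it stands between N4 and the oxygen, with a double bond to each. The aryl group has thus changed its neighbour from C3 to N4, the nitrogen atom that parts with N7. N7 and N6 have left as dinitrogen, a molecule with a triple bond and no formal charge. The products are an isocyanate, with the ring on nitrogen, and this neutral diatomic molecule.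

Three features of the drawing deserve note. The carbon that moves is a ring carbon, so the bond given up and the bond taken up both lie at C9. N4 has two neighbours in both drawings: C3 on each side, with N7 on the left and C9 on the right. The formal charges of the azide end appear only on the left. How high is the barrier of this rearrangement?

Energies are electronic, at B3LYP-D3(BJ)/def2-SVP; the barrier is counted from the minimum at the reactant end of the path; each number in a solvent rests on single points at the gas-phase geometries and is set against the gas phase; 0.5 kcal/mol or less counts as about the same. The calculation gives the step a barrier of 40.9 kcal/mol in the gas phase. The conductor-like model lowers the barrier by 2.5 kcal/mol in acetonitrile and lowers it by 1.4 kcal/mol in toluene. SMD lowers the barrier by 1.9 kcal/mol in acetonitrile and lowers it by 0.7 kcal/mol in toluene. Between the conductor-like model and SMD the barrier differs most for toluene: by 0.7 kcal/mol, SMD's being the higher. By charge is meant the IAO charge. The labelled atoms are the ring carbon C9, the carbonyl carbon C3 and the three azide nitrogens N4, N7 and N6; at them C9-N4 forms, C9-C3 breaks, N4-N7 breaks, C3-N4 rises to a double bond and N7-N6 rises to a triple bond. Signs aside, the labelled atoms bear 0.38 e less charge at the transition state than at the reactant end of the path. Take 100 steps computed alike whose labelled atoms bear over 0.10 e less charge, signs aside, at the transition state: acetonitrile in the conductor-like model lowers the barrier in 31 of them, leaves it about the same in 35 and raises it in 34; this step is among the 31 with the lower barrier; in SMD acetonitrile lowers this step's barrier. With the geometries unchanged, a better level, ωB97M-V/def2-TZVP, gives this step a gas-phase barrier of 31.8 kcal/mol.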